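In `O=[S:7]1(=O)[CH2:1][CH:4]=[CH:2][C@H:9]1c1ccccc1Cl>>O=[S:7]=O.Clc1ccccc1/[CH:9]=[CH:2]\[CH:4]=[CH2:1]` the bonds to break are C1-S7 and C9-S7. The reactant is `O=S1(=O)CC=C[C@H]1c1ccccc1Cl`, and the products are `O=S=O`, sulfur dioxide, and `C=C/C=C\c1ccccc1Cl`, the open-chain diene. The step drawn here, read from left to right, is a cheletropic loss of sulfur dioxide from a 3-sulfolene to a diene.

Now the account, bond by bond. C1-S7 breaks and C9-S7 breaks in the same step, and sulfur leaves the carbon framework entirely. The bonding that has to be made lies between carbons already joined to each other in the reactant: no pair of separate atoms gets a new link. C1-C4 rises to a double bond. C2-C9 rises to a double bond. C4-C2 drops to a single bond. So the one double bond of the ring, in the middle of the four-carbon chain, gives way to two double bonds at the two ends of that chain.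

The reactant is a five-membered ring. Going round it from sulfur: S7, C1, C4, C2, C9 and back to S7. The chain keeps its order in the diene, C1, C4, C2, C9. S7 carries two oxygens, each drawn with a double bond, and they leave with it: in the reactant S7 holds two carbons and two oxygens, in the product the two oxygens alone.

What do the reacting carbons bear? C1 is a methylene with two hydrogens and no other group, and it ends up as the terminal methylene end of the diene. C4 and C2 carry one hydrogen each and no substituent. C9 carries one hydrogen and the aryl group, a chlorophenyl ring, with the chlorine on the ring carbon next to the one bonded to C9. The two carbons on sulfur are therefore unlike as drawn: C1 has hydrogens alone, C9 has the aryl group. Each of them stands next to the ring double bond, C1 at the C4 end and C9 at the C2 end. C9 is drawn as a stereocentre in the reactant. In the diene, C2-C9 is drawn Z, with the aryl group and C4 on the same side.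

Energies are electronic, at B3LYP-D3(BJ)/def2-SVP in the gas phase, counted from the minimum at the reactant end of the path; how far a bond has come means the share made of its change in Wiberg bond order between the path's two ends. This step's barrier is 18.1 kcal/mol and its reaction energy +1.2 kcal/mol. The saddle point in numbers: C1-S7 2.20 Å (bond order 0.41) and C9-S7 2.51 Å (bond order 0.24). There the two breaking bonds have come 55% of their way on the mean; in its class, 408 steps computed alike, the median is 54% and eight of ten lie between 50% and 58%: this step lies inside that span. These steps split at their median reaction energy, +1.1 kcal/mol: the half with the lower reaction energies has its saddle points at a median of 54%, the other half at 55%: within a point of each other: in this class the two halves do not part; this step is of the half with the higher reaction energies. Its class beside two others computed alike, in the order of their median reaction energies; each gives that median and the median of how far the bonds have come at the saddle points: 57 steps of the kind a 1,3-dipolar cycloaddition of an azomethine imine to an alkyne: -58.7 kcal/mol, 24%; 45 steps of the kind a 1,3-dipolar cycloaddition of an azimine to an alkene: -26.9 kcal/mol, 39%; this step's own class, 408 steps: +1.1 kcal/mol, 54%. In this step's class the bonds have come within 4 points of the class's median in eight of ten or more of the steps: so much to allow for on a next step of the class. On the same geometries the more reliable ωB97M-V/def2-TZVP gives this step a barrier of 33.3 kcal/mol and a reaction energy of +13.6 kcal/mol. At ωB97M-V/def2-TZVP the median reaction energy for this step's class would be about +14 kcal/mol in place of +1.1 kcal/mol.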